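`FC(F)(F)[C:8]#[N+:5][O-:2].CC[C:3](C(=O)OC)=[CH2:1]`

Two bonds have to be made in this case: C8-C1 forms between the carbon of the three-atom partner and the methylene end of the alkene, and O2-C3 forms between the terminal oxygen and the substituted alkene carbon. No bond is broken outright. As the structures are drawn, C8-N5 drops to a double bond and C1-C3 drops to a single bond. The whole change is written as `FC(F)(F)[C:8]#[N+:5][O-:2].CC[C:3](C(=O)OC)=[CH2:1]>>CC[C@:3]1(C(=O)OC)[O:2][N:5]=[C:8](C(F)(F)F)[CH2:1]1`.

The partners can be read directly from their structures. In `FC(F)(F)[C:8]#[N+:5][O-:2]` the carbon C8 carries a trifluoromethyl group and is triply bonded to N5, which bears a formal positive charge; O2, attached to N5, bears the formal negative charge. In `CC[C:3](C(=O)OC)=[CH2:1]` the atom C1 is an unsubstituted methylene end, while C3 carries both an ethyl group and a methyl ester group. The product `CC[C@:3]1(C(=O)OC)[O:2][N:5]=[C:8](C(F)(F)F)[CH2:1]1` is a ring of five atoms in which C3 has become a carbon with four different substituents, joined to O2 on one side and to C1 on the other. The reacting atoms at the transition state likewise form a ring of five atoms, with the ester carbonyl group s-cis to the reacting C1-C3 double bond.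

What the drawn structures leave open is the course of the change. Where on the path does the transition state lie, and how high is it? How long are the two new bonds there? Do they change side by side, or one after the other?

Two conventions are needed to take these questions up. For the energies, energies are given in electronic energy at B3LYP-D3(BJ)/def2-SVP in the gas phase, unless something else is named, and a barrier is counted from the complex of the two partners. For the electronic descriptors, the charges are IAO charges and the bond orders are of Wiberg's kind, in the IAO basis.

The place to look at first is the top of the energy profile, with attention to the two contacts that close the ring. In the calculation, at 25% of the stretch of the path in which the bonds change the electronic energy at B3LYP-D3(BJ)/def2-SVP in the gas phase is 10.6 kcal/mol above the complex of the two partners, with C8-C1 at 2.18 Å (bond order 0.29), O2-C3 at 2.58 Å (0.14). Here the transition state comes at 25% of the stretch of the path in which the bonds change. The saddle point stands as a 10.6 kcal/mol barrier in electronic energy above the complex of the two partners at B3LYP-D3(BJ)/def2-SVP in the gas phase. A single-point evaluation on the same geometry yields a 13.4 kcal/mol barrier in electronic energy above the complex of the two partners at ωB97M-V/def2-TZVP//B3LYP-D3(BJ)/def2-SVP in the gas phase. These two values are what is available for the height; the discussion of the path itself rests on the geometry level alone.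

The question of sequence is one about the whole path, and the computed bond orders along it are the basis for treating it. As for that sequence, along the path O2-C3 lags behind C8-C1. The position of each bond on the path can be specified: C8-C1 reaches half of its change at 37% of the stretch of the path in which the bonds change, whereas O2-C3 reaches half of its change at 59% of that stretch. With regard to the overall form of the profile, the path has a single stage.

What remains is the product end of the path, where the quantities of interest are again the lengths and bond orders of the carbon-carbon and carbon-oxygen contacts of the new ring, along with the energy relative to the starting complex. Close to the end, at 98% of the stretch of the path in which the bonds change the electronic energy at B3LYP-D3(BJ)/def2-SVP in the gas phase is 33.1 kcal/mol below the complex of the two partners, with C8-C1 at 1.52 Å (bond order 0.98), O2-C3 at 1.64 Å (0.79).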